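Which bonds have to be made and broken in `C1[CH:6]=[CH:4][CH:3]=[CH:5]1.O=C(C(F)(F)F)[C:1]#[C:2]c1ccccc1>>O=C(C(F)(F)F)[C:1]1=[C:2](c2ccccc2)[C@H:5]2C[C@@H:6]1[CH:4]=[CH:3]2`, and how high is the barrier of this step?

As drawn, from left to right, this step is a Diels-Alder reaction with an alkyne as the dienophile. Turning an acyl group about its bond to the alkyne carbon can give more than one saddle point, and only one of them is given here, so its barrier is not shown to be the lowest; a check of eight reactions of amide, aldehyde, trifluoromethyl ketone and diester alkynes (b3lyp-d3bj with def2-svp, up to five starts each) found two to four, the two lowest about the same in height on six, close on two.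

Two bonds have to be made, C6-C1 and C5-C2, and no atom leaves either molecule. Every other change in the drawing lies in a multiple bond. The molecule that holds C6 and C5 is cyclopentadiene, a ring of five carbons. C6 is double-bonded to C4 and C5 to C3, a single bond joins C4 and C3, and a methylene group closes the ring between C5 and C6. C6 and C5, the two ends of the diene, each carry one hydrogen. The other molecule has its triple bond between C1 and C2. C1 carries a carbonyl group whose carbon bears a trifluoromethyl group, and C2 carries a phenyl ring. The new bond C6-C1 reaches the alkyne carbon with the carbonyl group, and the new bond C5-C2 reaches the one with the phenyl ring. C6-C4 drops to a single bond, and so does C3-C5. C4-C3 rises to a double bond, and the triple bond C1-C2 becomes a double bond. The product has a new six-membered ring of C1, C2, C5, C3, C4 and C6, and the methylene group now forms a one-carbon bridge across it, between C5 and C6.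

On geometries from B3LYP-D3(BJ)/def2-SVP throughout: electronic energies in the gas phase, with barriers from the separated molecules. The barrier of this step: 15.4 kcal/mol at M06-2X/def2-TZVP; 14.7 kcal/mol at ωB97M-V/def2-TZVP; the move, -0.7 kcal/mol. Computed alike, 377 steps of its class show a median move of +0.2 kcal/mol; eight of ten of those steps lie between -0.3 kcal/mol and +0.7 kcal/mol: this step lies under the lower end of that span. In the median the class hardly moves, by +0.2 kcal/mol: what matters is the allowance; take what M06-2X/def2-TZVP gives for the barrier of a next step computed alike, add the class's median, and the result estimates the ωB97M-V/def2-TZVP barrier within an allowance of 0.5 kcal/mol: eight of ten or more of the steps counted came within the allowance. Left as they are, this step's two barriers are 0.7 kcal/mol apart; counting the median in, the sum is 15.6 kcal/mol, the distance 0.9 kcal/mol: outside the allowance; here the barrier at M06-2X/def2-TZVP taken as it is lies nearer than the sum. This step is one of the 377 steps counted.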